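`CC(=O)c1ccc([C@@H:9]2[CH:4]=[CH:2][CH2:6][O:5][S@@:1]2=O)cc1`

C9-S1 and C6-O5 are the two bonds that have to break in `CC(=O)c1ccc([C@@H:9]2[CH:4]=[CH:2][CH2:6][O:5][S@@:1]2=O)cc1>>CC(=O)c1ccc(/[CH:9]=[CH:4]\[CH:2]=[CH2:6])cc1.O=[S:1]=[O:5]`. The step drawn here, read from left to right, is a retro-hetero-Diels-Alder loss of sulfur dioxide from a sultine to a diene.

What does the reactant `CC(=O)c1ccc([C@@H:9]2[CH:4]=[CH:2][CH2:6][O:5][S@@:1]2=O)cc1` contain? It has one sulfur-containing ring of six atoms, and the path round it runs S1, C9, C4, C2, C6, O5 and back to S1. S1 carries one further oxygen outside the ring, joined by a double bond, and that oxygen bears no label. C4 and C2 share the one carbon-carbon double bond of the ring. C6 is a methylene group between C2 and O5. S1 and C9 are both drawn as stereocentres.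

What stands on the ring carbons? C9 carries one hydrogen and a benzene ring, and C4 and C2 carry one hydrogen each. The benzene ring bears an acetyl group para to C9, and both groups are drawn unchanged on the two sides of the arrow.

What is new on the right-hand side? C9-C4 rises to a double bond, C2-C6 rises to a double bond, and C4-C2 drops to a single bond. These changes give the open-chain diene `[CH2:6]=[CH:2]/[CH:4]=[CH:9]\c1ccc(C(C)=O)cc1`, in which C6 is now a terminal methylene group and C9 still bears the aryl group. The C9-C4 double bond is drawn cis, with the benzene ring and C2 on the same side. O5-S1 rises to a double bond, and S1 leaves with its two oxygens as `O=S=O`.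

On geometries from B3LYP-D3(BJ)/def2-SVP throughout: electronic energies in the gas phase, with barriers from the reactant at its lowest located minimum. The transition state computed for this step is the exo one. This step's barrier is 22.3 kcal/mol at B3LYP-D3(BJ)/def2-SVP and 31.7 kcal/mol at ωB97M-V/def2-TZVP: it moves by +9.4 kcal/mol. For that change the class's median is +5.6 kcal/mol over 78 steps computed alike; eight of ten lie between +3.5 kcal/mol and +8.1 kcal/mol; this step lies over the upper end of that span. A next step of this class computed alike: its barrier at B3LYP-D3(BJ)/def2-SVP plus the class's median, give or take 2.5 kcal/mol, is what to expect at ωB97M-V/def2-TZVP: it held in eight of ten or more of these steps. Tried on this step: 27.9 kcal/mol expected, 31.7 kcal/mol found at ωB97M-V/def2-TZVP: off by 3.8 kcal/mol, outside the allowance.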